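`N#Cc1cccc([C:9]2=[CH:1][CH2:6][S:2](=O)(=O)[CH2:8][CH:3]=[CH:4]2)c1>>N#Cc1cccc(/[C:9]([CH:1]=[CH2:6])=[CH:4]/[CH:3]=[CH2:8])c1.O=[S:2]=O`

`CCC[C:9]1=[CH:1][CH2:6][S:2](=O)(=O)[CH2:8][CH:3]=[CH:4]1>>CCC/[C:9]([CH:1]=[CH2:6])=[CH:4]/[CH:3]=[CH2:8].O=[S:2]=O`

Read from left to right, both reactions drawn here are of one class: each is a cheletropic loss of sulfur dioxide from a 2,7-dihydrothiepine 1,1-dioxide to a hexa-1,3,5-triene whose middle double bond is cis along the chain.

The 3-cyanophenyl member and the propyl member share the same ring and the same bond changes. Each starting molecule is a seven-membered ring of six carbons and one sulfur, and that sulfur carries two oxygens. As drawn, the ring runs S2, C6, C1, C9, C4, C3, C8 and back to S2, with double bonds at C1-C9 and C4-C3. Two bonds break, C6-S2 and C8-S2, and no bond forms between atoms that were apart. In the same step C6-C1 rises to a double bond, C9-C4 rises to a double bond and C3-C8 rises to a double bond, and C1-C9 drops to a single bond and C4-C3 drops to a single bond.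

The one thing changed is the group on C9. In the 3-cyanophenyl member it is a benzene ring with a cyano group at the meta position; in the propyl member it is a straight chain of three carbons. C9 holds neither of the bonds that break. It sits two bonds from C6, by way of C1, and three bonds from C8, by way of C4 and C3. Each member ends as sulfur dioxide and an open chain of six carbons, C6, C1, C9, C4, C3, C8, with the group still on C9.

Which barrier is the lower is said only for gaps over 1.0 kcal/mol; the zero of both barriers is the reactant at its lowest located minimum; the geometries come from the gas phase for both media; the kind of energy and the level stay the same throughout: electronic energy, at B3LYP-D3(BJ)/def2-SVP.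

The 3-cyanophenyl member comes to a barrier of 20.2 kcal/mol in the gas phase, the propyl member to one of 21.3 kcal/mol: the 3-cyanophenyl member has the lower barrier, by 1.1 kcal/mol.

The barriers in a conductor-like polarizable continuum model of acetonitrile are 21.4 kcal/mol for the 3-cyanophenyl member and 22.2 kcal/mol for the propyl member; with 0.8 kcal/mol between the two, the barriers are too close to call.

Set against the gas phase, the conductor-like model of acetonitrile moves the 3-cyanophenyl member's barrier by +1.2 kcal/mol and the propyl member's by +0.9 kcal/mol; the gap between the two, counted as the propyl member's barrier less the 3-cyanophenyl member's, changes from +1.1 kcal/mol to +0.8 kcal/mol, by 0.3 kcal/mol.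

With 128 pairs of 92 reactions of this class counted, the same change of medium moves a barrier by 1.2 kcal/mol in the median and a pair's gap by 0.3 kcal/mol, sizes without sign; eight of ten gaps move by 0.6 kcal/mol or less; the order that is called in the gas phase, in 67 pairs, stands in the conductor-like model of acetonitrile in 61, is turned round in none and is too close to call in 6; this pair is one of those counted.

With a further pair of the class in view, the gap in the gas phase carries over to the conductor-like model of acetonitrile as it is, within 0.6 kcal/mol in eight cases of ten; a barrier by itself moves by 1.2 kcal/mol in the median, at least twice as far as a gap (0.3 kcal/mol); these numbers are on the change of medium alone, not on how true the continuum model is.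

This pair's gap moves by 0.3 kcal/mol, within the allowance of 0.6 kcal/mol; the order of the two is called in the gas phase and too close to call in the conductor-like model of acetonitrile.

How often such an estimate holds was counted on some computed cases of the class; for further cases it may hold less often.

Outside that comparison, on the same geometries, the more reliable ωB97M-V/def2-TZVP gives gas-phase barriers of 37.3 kcal/mol for the 3-cyanophenyl member and 38.4 kcal/mol for the propyl member.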